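In `C=[CH:5][O:3][CH2:8][O:1]NN>>[O:3]=[CH2:8].C=[CH:5][O:1]NN` the bonds that have to be made and broken can be read from the labels: C5-O1 forms, while C5-O3 and C8-O1 break. C8-O3 rises to a double bond in the same step. Steps of two public data sets, computed anew, with the same pattern of forming, breaking and order-changing bonds between the same elements make up its class.

The reactant, `C=[CH:5][O:3][CH2:8][O:1]NN`, is a neutral open chain of seven heavy atoms, and as drawn it holds no ring and no formal charge. At one end stands a vinyl group: a terminal methylene carbon is double-bonded to C5, and C5 carries one hydrogen. C5 has O3 as its third neighbour, through a single bond. O3 is joined in turn to C8, a methylene carbon with two hydrogens, whose two other neighbours are the oxygens O3 and O1. C8 is therefore a saturated carbon between two oxygens, and C5 a doubly bonded carbon attached to one oxygen. O1 has a nitrogen as its second neighbour. That nitrogen carries one hydrogen and is bonded to a terminal nitrogen with two hydrogens. The carbon-carbon double bond, the oxygen-nitrogen bond and the nitrogen-nitrogen bond are drawn alike on both sides of the reaction.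

One molecule gives two. Formaldehyde, `[CH2:8]=[O:3]`, consists of C8 with its two hydrogens and O3, now joined by the new double bond. The other product, `C=[CH:5][O:1]NN`, has the new C5-O1 bond, so O1 now bears the vinyl group on one side and the two-nitrogen chain on the other. At the saddle point the reacting atoms C5, O3, C8 and O1 form a ring of four atoms.

Barriers from the minimum at the reactant end of the path, in electronic energy, in the gas phase, on geometries optimised at B3LYP-D3(BJ)/def2-SVP. 73.2 kcal/mol at M06-2X/def2-TZVP, 70.0 kcal/mol at ωB97M-V/def2-TZVP: this step's barrier moves by -3.2 kcal/mol between the two. Among the 112 steps of its class computed alike the median move is -3.6 kcal/mol; between -5.0 kcal/mol and -2.8 kcal/mol lie eight of ten: this step lies inside that span. For a next step of this class computed alike: add the class's median to the barrier at M06-2X/def2-TZVP and allow for 1.4 kcal/mol: in eight of ten or more of these steps the sum lay that near the barrier at ωB97M-V/def2-TZVP. For this step the sum is 69.6 kcal/mol and the barrier at ωB97M-V/def2-TZVP 70.0 kcal/mol: 0.4 kcal/mol apart, within the allowance; without the median added the miss is 3.2 kcal/mol; this step is itself among the 112 steps counted.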